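Groups at the reacting atoms first, in `C=C[C:8]#[N+:5][O-:4].C[C@@H](Br)[CH:7]=[O:3]>>C=C[C:8]1=[N:5][O:4][C@H:7]([C@@H](C)Br)[O:3]1`: a vinyl group on C8 of the nitrile oxide, and on C7 of the aldehyde a hydrogen and a carbon bearing bromine and methyl. The step drawn here, read from left to right, is a 1,3-dipolar cycloaddition of a nitrile oxide to a carbonyl group. In `C=C[C:8]#[N+:5][O-:4]`, C8 is triple-bonded to N5, which bears the positive formal charge; O4 is attached to N5 and bears the negative one. In `C[C@@H](Br)[CH:7]=[O:3]`, O3 is double-bonded to C7, and the bromine-bearing carbon next to C7 is a stereocentre as drawn. Two bonds form: C8-O3 joins the carbon of the nitrile oxide to the carbonyl oxygen, and O4-C7 joins the oxygen of the nitrile oxide to the carbonyl carbon. O3-C7 drops to a single bond, and C8-N5, triple on the left, is a double bond on the right. New in `C=C[C:8]1=[N:5][O:4][C@H:7]([C@@H](C)Br)[O:3]1` is a five-membered ring holding both oxygens, with formal charges gone from N5 and O4. C8 now bears O3 beside its vinyl group. C7 is a new stereocentre, with O3, O4, a hydrogen and the bromine-bearing carbon on it. Barriers from the separated molecules, in electronic energy, in the gas phase, on geometries optimised at B3LYP-D3(BJ)/def2-SVP. 13.0 kcal/mol at B3LYP/def2-SVP, 7.5 kcal/mol at B3LYP-D3(BJ)/def2-SVP: this step's barrier moves by -5.5 kcal/mol between the two. Eight of ten of the 69 steps of its class computed alike show a move between -6.5 kcal/mol and -4.8 kcal/mol, with a median of -5.5 kcal/mol: this step lies inside that span. Take the barrier at B3LYP/def2-SVP of a next step computed alike and add the median of its class; the barrier at B3LYP-D3(BJ)/def2-SVP should lie within 1.0 kcal/mol of that: eight of ten or more of the counted steps lay inside. This step's own barriers, 13.0 kcal/mol at B3LYP/def2-SVP and 7.5 kcal/mol at B3LYP-D3(BJ)/def2-SVP, differ by 5.5 kcal/mol; the class's median added gives a sum of 7.5 kcal/mol, 0.0 kcal/mol away: within the allowance. The 69 steps counted include this step.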